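Look at the drawing and tell me what sits on the reacting atoms in `CC/[CH:8]=[CH:1]/[C:2](C)=[CH2:4].O=[N+]([O-])[CH:3]=[CH2:5]>>CC[C@@H:8]1[CH:1]=[C:2](C)[CH2:4][CH2:5][C@@H:3]1[N+](=O)[O-]`. You find an ethyl group on C8, a methyl group on C2 and a nitro group on C3, and C4 and C5 are plain methylene ends.

The step drawn here, read from left to right, is a Diels-Alder reaction.

Which bonds change? Two new bonds form, C4-C5 and C8-C3, and they close a ring of six atoms. C2-C1 rises to a double bond, and C4-C2, C1-C8 and C5-C3 each drop to a single bond.

What would you expect of the climb from these structures alone? One would expect the nitro group to lower the empty orbital of the dienophile. The forecaster reasoned that the methyl and ethyl groups would raise the filled orbital of the diene, so the match should be good and the barrier should sit below that of an unsubstituted pair. The ethyl group on C8 should add a cost beside the nitro group, and the diene should pay to reach its reactive arrangement.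

And the overall energy change? Trading two pi bonds for two sigma bonds should run strongly downhill. The forecaster reasoned that the trisubstituted ring alkene would help, and that the lost conjugation of the nitro group and the diene would count against it.

Now to the height of the climb. Here the level is ωB97M-V/def2-TZVP//B3LYP-D3(BJ)/def2-SVP in the gas phase, energies are told in electronic energy and a barrier is measured from the separated molecules, save where something else is named. The calculation arrives at a barrier that comes to 12.6 kcal/mol in electronic energy above the separated molecules at ωB97M-V/def2-TZVP//B3LYP-D3(BJ)/def2-SVP in the gas phase. The blind forecast of 17.0 kcal/mol for the barrier in electronic energy above the separated molecules at ωB97M-V/def2-TZVP//B3LYP-D3(BJ)/def2-SVP in the gas phase turned out 4.4 kcal/mol too high.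

How far does that number move if you keep the geometries and change the level? With the saddle point and the minima on both sides kept as optimised at B3LYP-D3(BJ)/def2-SVP, the barrier in electronic energy above the separated molecules in the gas phase comes to 3.8 kcal/mol at B3LYP-D3(BJ)/def2-SVP, 10.2 kcal/mol at ωB97X-D/6-311+G(d,p), 8.3 kcal/mol at ωB97X-D/def2-SVP and 12.6 kcal/mol at ωB97M-V/def2-TZVP. Set against the level that made the geometries, going from B3LYP-D3(BJ)/def2-SVP to ωB97X-D/6-311+G(d,p)//B3LYP-D3(BJ)/def2-SVP, in electronic energy in the gas phase, raises the barrier, counted from the separated molecules, by 6.4 kcal/mol. In the same way, going from B3LYP-D3(BJ)/def2-SVP to ωB97X-D/def2-SVP//B3LYP-D3(BJ)/def2-SVP, in electronic energy in the gas phase, raises the barrier, counted from the separated molecules, by 4.5 kcal/mol.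

Where does the step lead? The path closes with a reaction energy of -44.1 kcal/mol in electronic energy between the minima at the two ends of the path at B3LYP-D3(BJ)/def2-SVP in the gas phase. The step delivers a reaction energy of -46.3 kcal/mol in electronic energy between the minima at the two ends of the path at ωB97M-V/def2-TZVP//B3LYP-D3(BJ)/def2-SVP in the gas phase. The two sides show a reaction energy of -49.1 kcal/mol in electronic energy between the separate, relaxed molecules of the two sides at ωB97M-V/def2-TZVP//B3LYP-D3(BJ)/def2-SVP in the gas phase. The blind forecast of -37.0 kcal/mol for the reaction energy in electronic energy between the separate, relaxed molecules of the two sides at ωB97M-V/def2-TZVP//B3LYP-D3(BJ)/def2-SVP in the gas phase turned out 12.1 kcal/mol too high.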